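The bonds that have to be made and broken carry their atom labels in the reaction as drawn: `C[C-:9]=[NH2+:7].C=CC(N)N=[CH2:4]>>C=CC(N)/N=[CH:4]/[CH:9](C)[NH2:7]`. By its class are meant the steps of two public data sets, computed anew, that share its pattern of bonds formed, broken and changed in order between the same elements.

One reactant, `C[C-:9]=[NH2+:7]`, has three heavy atoms: a methyl group on C9, and C9 doubly bonded to N7. As drawn, C9 bears the formal negative charge and N7 the formal positive charge, so the molecule is neutral overall. N7 carries two hydrogens, and C9 carries none. The other reactant, `C=CC(N)N=[CH2:4]`, is an open chain. Its central saturated carbon bears a vinyl group, an amino group, one hydrogen and a nitrogen atom, and that nitrogen is doubly bonded to the methylene end of the chain, C4. C4 bears H4 and a second hydrogen.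

The reacting atoms are C9, N7, C4 and H4. The vinyl group, the central carbon and its amino group lie outside the list of changing bonds. Two bonds form, C9-H4 and C9-C4, and one breaks, C4-H4. H4 thus passes from C4 to C9, and C9 binds C4 in the same step. C9-N7 drops to a single bond. At the saddle point, C9, C4 and H4 form a ring of three atoms, and C9-N7 lies outside that ring.

New in the product, `C=CC(N)/N=[CH:4]/[CH:9](C)[NH2:7]`, are the carbon-carbon bond between C4 and C9 and the bond from C9 to H4. C9 now bears the methyl group, the former H4, C4 and an amino group made up of N7 and its two hydrogens, and both formal charges are gone. C4 now bears one hydrogen, C9 and its double bond to the chain's nitrogen.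

Electronic energies in the gas phase, barriers from the separated molecules; both levels on geometries from B3LYP-D3(BJ)/def2-SVP. This step's barrier is 26.4 kcal/mol at M06-2X/def2-TZVP and 27.4 kcal/mol at ωB97M-V/def2-TZVP: it moves by +1.0 kcal/mol. Eight of ten of the 48 steps of its class computed alike show a move between +0.1 kcal/mol and +1.9 kcal/mol, with a median of +1.0 kcal/mol: this step lies inside that span. What to allow for on a next step of this class computed alike: 0.9 kcal/mol around the barrier at M06-2X/def2-TZVP with the class's median added, as in eight of ten or more of these steps. On this step itself 26.4 kcal/mol with the median added gives 27.4 kcal/mol, 0.0 kcal/mol from the 27.4 kcal/mol at ωB97M-V/def2-TZVP: within that allowance; taken as it is, the barrier at M06-2X/def2-TZVP misses that at ωB97M-V/def2-TZVP by 1.0 kcal/mol; this step is itself among the 48 steps counted.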